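Which bonds have to be made and broken in `Fc1ccccc1[C@@H:6]([C:2]#[CH:4])[O:8][CH:7]=[CH2:5]>>Fc1ccccc1[CH:6]=[C:2]=[CH:4][CH2:5][CH:7]=[O:8]`?

As drawn, from left to right, this step is a propargyl Claisen-type [3,3]-sigmatropic rearrangement to an allene.

C5-C4 is the bond to be made, and O8-C6 the bond to be broken. C5 is the methylene end of a vinyl group and C4 the terminal carbon of an alkyne, so the new bond joins two carbon ends of the reactant. O8 is the ether oxygen; it links C7, the inner vinyl carbon, to C6, and it stays on C7 in the product.

What sits at the reacting atoms? C6 carries one hydrogen, an ortho-fluorophenyl ring, O8 and the alkyne carbon C2, and it is drawn as a stereocentre with a defined configuration. C2 carries no hydrogen, C4 carries one, C7 carries one and C5 carries two. The fluorine stands on the ring, on the carbon next to the one bonded to C6.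

Which other bonds change? C7-O8 rises to a double bond and C5-C7 drops to a single bond. C6-C2 rises to a double bond, and C2-C4, a triple bond in the reactant, is a double bond in the product.

How are the reacting atoms arranged at the saddle point? There they form a ring of six atoms: C4, C2, C6, O8, C7 and C5.

What is new in the product? An allene runs through C6, C2 and C4, and an aldehyde group ends the chain at C7, with C5 now a methylene link bonded to C4 and C7. C6 bears its hydrogen and the aryl ring, and the stereocentre drawn at C6 is gone.

Gas phase, electronic energies, barriers from the reactant at its lowest located minimum; the geometries come from B3LYP-D3(BJ)/def2-SVP. 24.4 kcal/mol at B3LYP-D3(BJ)/def2-SVP, 22.2 kcal/mol at B3LYP-D3(BJ)/def2-TZVP: this step's barrier moves by -2.2 kcal/mol between the two. Among the 112 steps of its class computed alike the median move is -1.1 kcal/mol; between -1.8 kcal/mol and +0.3 kcal/mol lie eight of ten: this step lies under the lower end of that span. In eight of ten or more of these steps the class's median, added to the barrier at B3LYP-D3(BJ)/def2-SVP, gave the barrier at B3LYP-D3(BJ)/def2-TZVP to within 1.4 kcal/mol: on a next step of the class computed alike allow for that much. For this step the sum is 23.3 kcal/mol and the barrier at B3LYP-D3(BJ)/def2-TZVP 22.2 kcal/mol: 1.1 kcal/mol apart, within the allowance; that allowance is the span's longer side: a step can lie beyond the nearer end of the span and within the allowance; taken as it is, the barrier at B3LYP-D3(BJ)/def2-SVP misses that at B3LYP-D3(BJ)/def2-TZVP by 2.2 kcal/mol; this step is one of the 112 steps counted.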